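How high is the barrier in this step, and what does its transition state look like?

Begin with what the forecaster could see. It saw the reaction as drawn: `COC(=O)C1(C(=O)OC)C[CH:2]([Se@@:1](C)=[O:3])[CH2:8]1>>COC(=O)C1(C(=O)OC)C[CH:2]=[CH:8]1.C[Se:1][OH:3]`. It also saw which bonds change, and it saw no number of the calculation. So let us read the drawing as it did. The reactant is a four-membered carbon ring with two ester groups on one ring carbon. Se1 sits on C2, and Se1 also holds O3 and a methyl group. H8 sits on C8, the ring carbon next to C2. On the right of the arrow, H8-O3 forms, H8-C8 breaks and C2-Se1 breaks, while C8-C2 rises to a double bond and Se1-O3 drops to a single bond.

The step drawn here, read from left to right, is a selenoxide syn elimination.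

The forecaster reasoned that O3 would pull H8 off C8 while C2-Se1 came apart, all in one motion. The forecaster judged that the selenoxide oxygen would be a good internal proton acceptor. It reasoned that selenium should be a good leaving group because the carbon-selenium bond would be long and weak. The forecaster assumed that the two ester groups would have a minor effect on the barrier. The forecaster inferred a figure for the barrier from these points. The forecaster pictured H8 roughly midway between C8 and O3 at the transition state. The forecaster judged that H8-C8 and H8-O3 would be stretched to lengths close to each other. The forecaster concluded that the transition state would be central.

Now to the calculation. One convention for what comes next: unless the sentence names something else, read every energy as enthalpy at ωB97M-V/def2-TZVP on geometries from B3LYP-D3(BJ)/def2-SVP in the gas phase and every barrier as measured from the minimum at the reactant end of the path.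

Take the climb to begin with. Level after level on the same structures (the saddle point and the minima on both sides, from B3LYP-D3(BJ)/def2-SVP), the barrier in enthalpy above the minimum at the reactant end of the path in the gas phase reads 18.1 kcal/mol at B3LYP-D3(BJ)/def2-SVP, 19.5 kcal/mol at B3LYP/6-31G(d), 20.6 kcal/mol at B3LYP-D3(BJ)/def2-TZVP, 25.3 kcal/mol at ωB97X-D/def2-TZVP and 25.0 kcal/mol at ωB97M-V/def2-TZVP. The blind forecast of 18.0 kcal/mol for the barrier in enthalpy above the minimum at the reactant end of the path at ωB97M-V/def2-TZVP//B3LYP-D3(BJ)/def2-SVP in the gas phase came out 7.0 kcal/mol too low. The step as a whole comes with a reaction energy that comes to 3.3 kcal/mol in enthalpy between the minima at the two ends of the path at ωB97M-V/def2-TZVP//B3LYP-D3(BJ)/def2-SVP in the gas phase.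

Next, the atoms around H8. On the carbon side the optimised structures give an H8-C8 distance of 1.10 Å at the reactant end of the path and an H8-C8 distance of 1.36 Å at the transition state. The forecast of 1.35 Å for H8-C8 came out 0.01 Å too short, which counts as a hit. On the oxygen side the computed path carries an H8-O3 distance of 1.24 Å and an H8-O3 distance of 0.97 Å at the product end of the path. The blind forecast of 1.30 Å for H8-O3 at the transition state came out 0.06 Å too long, which counts as a hit. The carbon-selenium bond shows a C2-Se1 distance of 2.02 Å at the reactant end of the path and a C2-Se1 distance of 2.49 Å at the transition state.

What motion carries the system across the saddle point? The calculation gives a single imaginary frequency of 1261i cm-1. H8-O3 makes up 51% of the stretching of the three forming and breaking bonds in the imaginary mode, H8-C8 makes up 49% of the stretching of the three forming and breaking bonds in the imaginary mode, and C2-Se1 makes up 0% of the stretching of the three forming and breaking bonds in the imaginary mode. The path has a single stage.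

Now look at the electrons. Charges are IAO charges and bond orders are Wiberg bond orders in the IAO basis, at B3LYP-D3(BJ)/def2-SVP. At selenium the calculation sets Se1 with a charge of 1.08 e at the reactant end of the path beside Se1 with a charge of 0.71 e at the transition state. At the oxygen it sets O3 with a charge of -0.88 e at the reactant end of the path beside O3 with a charge of -0.71 e at the transition state.

How far has each bond come at the saddle point? The two bonds to the migrating hydrogen carry a bond order of 0.44 for H8-O3 and a bond order of 0.45 for H8-C8. The bond order of H8-C8 at the transition state, 0.45, and that of C2-Se1, 0.44, are about the same. The ring bond between the two reacting carbons stands at a bond order of 1.33 for C8-C2 at the transition state. H8-O3 has made 51% of its change in bond order, H8-C8 has made 53% of its change in bond order, and C2-Se1 has made 47% of its change in bond order. On average the three forming and breaking bonds stand at 50% of their change in bond order. The blind forecast that the transition state would be central holds: the transition state is central.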